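Student: Can you walk me through this reaction along its path?

Tutor: Gladly, and we start with the drawing, because a good deal can be read off it. The reaction as drawn is `CC(C)O[C:1]1=[CH:5][CH2:2][S:3][CH:9]=[CH:8]1>>CC(C)O/[C:1]([CH:5]=[CH2:2])=[CH:8]/[CH:9]=[S:3]`. On the left stands a six-membered ring that holds one sulfur atom, S3. An isopropoxy group sits on C1 through its oxygen atom, and C1 carries a double bond to C5. Next to C5 comes C2, the one saturated ring carbon, a methylene group that is bonded to S3. S3 is also bonded to C9, C9 carries a double bond to C8, and C8 is joined to C1, which closes the ring.

As drawn, from left to right, this step is a six-electron ring opening of a 2H-thiopyran, in which the bond from sulfur to the saturated ring carbon breaks, to an open-chain thiocarbonyl compound with a cis middle double bond.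

Now compare the two sides atom by atom. On the right the ring is gone, and you can read along an open chain from the sulfur atom: S3, C9, C8, C1, C5, C2. The isopropoxy group stays on C1 on both sides. The one bond that is lost is S3-C2. S3-C9 rises to a double bond. C2-C5 rises to a double bond, which gives the chain a methylene end at C2. C1-C8 rises to a double bond as well. C5-C1 drops to a single bond, and C8-C9 drops to a single bond.

Now we can walk the path, and two conventions come in here. Unless something else is named, an energy here is an electronic energy at B3LYP-D3(BJ)/def2-SVP in the gas phase and a barrier is counted from the minimum at the reactant end of the path. Charges are IAO charges and bond orders are Wiberg bond orders in the IAO basis. Along the path the bonds change in one stage.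

Keep your eye on S3-C2, the bond that is lost. 2% of the way along the stretch of the path in which the bonds change, the electronic energy at B3LYP-D3(BJ)/def2-SVP in the gas phase lies 4.4 kcal/mol above the minimum at the reactant end of the path; S3-C2 measures 1.96 Å (bond order 0.93).

At what point of the stretch is this bond half changed? S3-C2 is half changed at 46% of the stretch of the path in which the bonds change.

Where does the transition state lie? 67% of that stretch lies before the transition state. Judged by how far the bond change has come at the transition state, 76% (under 40% early, over 60% late), the transition state is late; the per cent of the stretch says where it lies on the way, which is another measure.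

How high is the barrier? The climb comes to a 19.4 kcal/mol barrier at B3LYP-D3(BJ)/def2-SVP in the gas phase, in electronic energy, above the minimum at the reactant end of the path. Beside it stands a 27.5 kcal/mol barrier at ωB97M-V/def2-TZVP//B3LYP-D3(BJ)/def2-SVP in the gas phase, in electronic energy, above the minimum at the reactant end of the path.

Now look at S3-C2 once more, on the far side of the transition state. 99% of the way along the stretch of the path in which the bonds change, the electronic energy at B3LYP-D3(BJ)/def2-SVP in the gas phase lies 18.8 kcal/mol above the minimum at the reactant end of the path; S3-C2 measures 2.91 Å (bond order 0.12). For the whole step, the calculation finds a reaction energy of 18.2 kcal/mol at B3LYP-D3(BJ)/def2-SVP in the gas phase, in electronic energy, between the minima at the two ends of the path.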